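`C[Si](C)(C)/[C:9]([CH:6]=[CH2:5])=[CH:4]/[C:2](C)=[C:3]=O`

Which bonds have to be made and broken between C3, C5 and their neighbours? Read them off the reaction as drawn: `C[Si](C)(C)/[C:9]([CH:6]=[CH2:5])=[CH:4]/[C:2](C)=[C:3]=O>>C[Si](C)(C)[C:9]1=[CH:6][CH2:5][C:3](=O)[C:2](C)=[CH:4]1`. The step drawn here, read from left to right, is a six-electron ring closure of a dienylketene to a cyclohexa-2,4-dienone.

On the left you have an open chain, so let us walk along it. C5 is a methylene end, doubly bonded to C6, and C6 is joined to C9. C9 carries the trimethylsilyl group and is doubly bonded to C4, and C4 is joined to C2. C2 carries a methyl group and is doubly bonded to C3, and C3 is doubly bonded to the oxygen: that is the ketene unit. On the right you have a six-membered carbocycle with a ketone at C3. What is new? C3-C5 forms, joining the methylene end to the ketene carbon. What is gone? No pair of atoms comes apart. C2-C3, C4-C9 and C6-C5 each drop to a single bond, while C2-C4 and C9-C6 each rise to a double bond. And what sits at the two atoms of the new bond? C5 has two hydrogens, and C3 has its oxygen.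

Reaction energies are differences between the reactant and the product, each at its lowest located minimum; the energies are electronic, in the gas phase; both levels are run on one set of geometries, from B3LYP-D3(BJ)/def2-SVP. The reaction energy of this step is -31.5 kcal/mol at M06-2X/def2-TZVP, -33.3 kcal/mol at ωB97M-V/def2-TZVP; that is a shift of -1.8 kcal/mol. For this class (127 counted steps), the shift has its median at -2.3 kcal/mol; -3.1 kcal/mol to -1.8 kcal/mol holds eight of ten; this step is among those counted and lies at the upper end of that span. For a further step of this class, the class's rule gives its reaction energy at ωB97M-V/def2-TZVP as the one at M06-2X/def2-TZVP less 2.3 kcal/mol, usually to within 0.8 kcal/mol, that span's farthest reach from its median; the margin is on the shift between the two levels alone, not on how accurate either level is. Worked on this step, -31.5 kcal/mol less 2.3 kcal/mol makes -33.8 kcal/mol; at ωB97M-V/def2-TZVP the calculation gives -33.3 kcal/mol; the difference, 0.5 kcal/mol, is inside the margin.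

How often such an estimate holds was counted on some computed cases of the class; for further cases it may hold less often.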